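`COC(OC)[C:2](=[CH2:5])[CH2:3][O:6][C:1]#[N:7]`

Look at what sits on the reacting atoms before you draw a single arrow. C3 is a methylene carbon bound to O6, and O6 carries the cyano group, C1 triple-bonded to N7. C3 hangs on C2, which carries the double bond to the methylene end C5. C2 also bears a carbon with two methoxy groups, while C5 carries only hydrogens. Here is the step as drawn: `COC(OC)[C:2](=[CH2:5])[CH2:3][O:6][C:1]#[N:7]>>COC(OC)[C:2]([CH2:5][N:7]=[C:1]=[O:6])=[CH2:3]`.

Read it bond by bond. N7-C5 forms and O6-C3 breaks. C2-C5 drops to a single bond, C1-N7 drops from a triple to a double bond, C3-C2 rises to a double bond, and C1-O6 rises to a double bond as well. The reacting atoms form a ring of six atoms at the transition state: C3, O6, C1, N7, C5 and C2. As drawn, from left to right, this step is a [3,3]-sigmatropic rearrangement of an allylic cyanate or thiocyanate to an isocyanate or isothiocyanate.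

What would you expect from these structures alone? The forecaster reasoned that the step would pass through a single saddle with no intermediate. It judged the reaction clearly exothermic, so the saddle should lie early. Within that saddle the forecaster expected the cleavage of O6-C3 to run ahead of the formation of N7-C5. It reasoned that stretching O6-C3 would let the allyl fragment spread charge over C3, C2 and C5. The forecaster thought a nitrile nitrogen a poor nucleophile, so the new bond should come late. The forecaster reasoned that the step would be easy, and it guessed a barrier to match.

Now walk the path from the reactant end. Here the level is B3LYP-D3(BJ)/def2-SVP in the gas phase, energies are told in electronic energy and a barrier is measured from the minimum at the reactant end of the path, save where something else is named. Bond orders are Wiberg bond orders in the IAO basis. Start with its overall shape. The blind forecast that the path would run in one stage holds: the path runs in one stage.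

Your two bonds to watch are N7-C5 and O6-C3. 25% of the way along the stretch of the path in which the bonds change, the electronic energy at B3LYP-D3(BJ)/def2-SVP in the gas phase lies 14.4 kcal/mol above the minimum at the reactant end of the path; N7-C5 measures 2.51 Å (bond order 0.12), O6-C3 measures 1.88 Å (0.48). Where does the transition state lie? The transition state lies at 33% of the stretch of the path in which the bonds change.

How high is that saddle? The climb comes out as an 18.9 kcal/mol barrier at ωB97M-V/def2-TZVP//B3LYP-D3(BJ)/def2-SVP in the gas phase, in electronic energy, above the minimum at the reactant end of the path. Beside it stands a 15.1 kcal/mol barrier at B3LYP-D3(BJ)/def2-SVP in the gas phase, in electronic energy, above the minimum at the reactant end of the path. The blind forecast of 23.0 kcal/mol for the barrier in electronic energy above the minimum at the reactant end of the path at B3LYP-D3(BJ)/def2-SVP in the gas phase proved 7.9 kcal/mol too high.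

Now the position of the saddle. The blind forecast that the transition state would be early holds: early or late is judged here by the bond orders: on average the two forming and breaking bonds have come 38% of their way at the transition state (early under 40%, late over 60%), which makes it early; the place on the way, in per cent of the stretch, is a second measure. Which bond stands further along there? At the transition state, O6-C3 is further along than N7-C5. Do the two bonds change together or one after the other? The blind forecast that O6-C3 would change before N7-C5 along the path holds: along the path O6-C3 changes before N7-C5. O6-C3 reaches half of its change at 28% of the stretch of the path in which the bonds change, and N7-C5 reaches half of its change at 61% of that stretch.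

Go on past the saddle. The bonds to read again are N7-C5 and O6-C3. 75% of the way along the stretch of the path in which the bonds change, the electronic energy at B3LYP-D3(BJ)/def2-SVP in the gas phase lies 1.8 kcal/mol below the minimum at the reactant end of the path; N7-C5 measures 1.80 Å (bond order 0.68), O6-C3 measures 2.47 Å (0.05). At 75% of that stretch the path is not yet at its end: the energy there lies 29.0 kcal/mol above the minimum at the product end of the path. The step has a reaction energy of -30.8 kcal/mol at B3LYP-D3(BJ)/def2-SVP in the gas phase, in electronic energy, between the minima at the two ends of the path.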